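Which bonds have to be made and broken in `C[C@@H:4]1[C:7](=[O:5])[CH2:6][CH:3]=[C:2]1c1ccc(Br)cc1>>C/[CH:4]=[C:2](\c1ccc(Br)cc1)[CH:3]=[CH2:6].[C-:7]#[O+:5]`, and which molecules stand on its two sides?

The step drawn here, read from left to right, is a cheletropic loss of carbon monoxide from a cyclic ketone to a diene.

C4-C7 and C6-C7 break, and these are the two bonds that tie C7 into the ring. C4-C2 rises to a double bond, C3-C6 rises to a double bond, and C2-C3 drops to a single bond. C7-O5 is a double bond in the ketone and a triple bond in the small product. The reactant `C[C@@H:4]1[C:7](=[O:5])[CH2:6][CH:3]=[C:2]1c1ccc(Br)cc1` is a five-membered cyclic ketone with one double bond in the ring. C4 carries a methyl group and one hydrogen and is the one stereocentre drawn. C2 carries a phenyl ring with bromine in the para position. C3 has one hydrogen and C6 has two. The larger product `[CH2:6]=[CH:3]/[C:2](=[CH:4]/C)c1ccc(Br)cc1` is an open chain, with C6 as its methylene end, and its C4-C2 double bond is drawn with the methyl group and the bromophenyl ring cis. The other product is carbon monoxide, `[C-:7]#[O+:5]`, drawn with a formal negative charge on C7 and a formal positive charge on O5.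

By reaction energy is meant the difference between the separate, relaxed molecules of the two sides; the geometries come from B3LYP-D3(BJ)/def2-SVP and stay the same at both levels; all energies are electronic energies in the gas phase.

The reaction energy of this step is 30.5 kcal/mol at B3LYP-D3(BJ)/def2-SVP, 25.1 kcal/mol at ωB97M-V/def2-TZVP; the shift is -5.4 kcal/mol.

Among the 454 steps counted for this class, the median shift is -4.6 kcal/mol, with eight of ten between -6.5 kcal/mol and -3.4 kcal/mol; this step is among those counted and lies inside that span.

Given a further step of the class, take 4.6 kcal/mol off its reaction energy at B3LYP-D3(BJ)/def2-SVP to estimate the one at ωB97M-V/def2-TZVP, give or take 1.9 kcal/mol, as far as that span reaches from the median; it is the shift's spread that the margin measures: how near either level comes to the true value is another matter.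

Worked on this step, 30.5 kcal/mol less 4.6 kcal/mol makes 25.9 kcal/mol, against 25.1 kcal/mol at ωB97M-V/def2-TZVP; the difference, 0.8 kcal/mol, is inside the margin.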